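`C[C:8](=[O:9])/[CH:1]=[CH:5]/N`

A methyl group and a doubly bonded oxygen, O9, sit on C8, and an amino group sits on C5; C1, between C8 and C5, bears one hydrogen, and C5 bears another. The step as drawn is `C[C:8](=[O:9])/[CH:1]=[CH:5]/N>>C[C:8]1=[CH:1][CH:5](N)[O:9]1`. A carbon-oxygen bond forms, a carbon-carbon single bond becomes a double bond, a carbon-carbon double bond becomes a single bond and a carbon-oxygen double bond becomes a single bond: this pattern the step shares with the other members of its class, steps that start from one molecule, all from a public data set, all recomputed alike. For the class it counts which bonds change and which of them share an atom, nothing else in the molecule; no member has more than 9 non-hydrogen atoms.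

What is the reactant? It is an open chain of four carbons, running from the methyl carbon through C8 and C1 to C5, with no ring anywhere in it. C8 is a carbonyl carbon, joined to O9 by a double bond and to C1 by a single bond. C1-C5 is a double bond, and the amino nitrogen stands on its outer end.

Which bonds change? O9 and C5, separated by two carbons in the chain, become bonded: C5-O9 forms. C1-C5 drops to a single bond, C8-C1 rises to a double bond and C8-O9 drops to a single bond.

What is new in the product? It holds a ring of four atoms, one oxygen and three carbons. C5 now bears the amino group, a hydrogen and the ring oxygen, while O9 links C5 to C8, which bears the methyl group.

Barriers from the minimum at the reactant end of the path, in electronic energy, in the gas phase, on geometries optimised at B3LYP-D3(BJ)/def2-SVP. This step's barrier is 37.7 kcal/mol at M06-2X/def2-TZVP and 35.4 kcal/mol at ωB97M-V/def2-TZVP: it moves by -2.3 kcal/mol. Over 123 steps of the class, computed alike, that change has a median of -2.5 kcal/mol; its middle eight tenths run from -3.0 kcal/mol to -2.0 kcal/mol: this step lies inside that span. What carries over to a next step computed alike is the barrier at M06-2X/def2-TZVP plus the class's median, with an allowance of 0.5 kcal/mol, as an estimate of the barrier at ωB97M-V/def2-TZVP: it held in eight of ten or more of these steps. Two distances for this step: 2.3 kcal/mol between its barriers at M06-2X/def2-TZVP and at ωB97M-V/def2-TZVP as they stand, 0.2 kcal/mol once the median is added (35.2 kcal/mol): the latter is within the allowance. This step belongs to the 123 steps counted.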